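Both sides of this step hold the same atoms on the same bonds: the same azetidine ring, the same piperidine amide, the same styryl arm and benzyl ether. Here is the molecule: `O=C(C1[CH2:2][N:6]([C:1](/[CH:3]=[CH:4]/c2cc(c(cc2)OCc2ccccc2)OC)=[O:5])[CH2:7]1)N1CCCCC1`. The moving part is C1-N6, which joins the carbonyl carbon to the ring nitrogen. C2 and C7 are the ring methylene groups on either side of N6, the ring carbon opposite N6 carries the piperidine amide, and C1 carries the styryl arm through C3. The motion is a rotation around the carbon-nitrogen bond of a tertiary amide. The side of O5 is held by C7 in the form it leaves and by C2 in the form it reaches. C7 and C2 are alike in the drawing, so any gap between the ends comes from the shape of the rest. OrbMol v2 (a neural network potential) gave the geometries and energies.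

The forecast came first, from a forecaster who had the kind of step, the drawing and a short note on the start, and no number. It reasoned that a near mirror plane through N6 and the ring carbon bearing the piperidine amide related C2 and C7, so swinging the acyl group round swapped almost equivalent positions, and the ends should differ by next to nothing beyond a residue from the remote benzyl ether and piperidine groups relaxing imperfectly. The barrier, it thought, came from losing the overlap between the nitrogen lone pair and the carbonyl, and several things should keep it below that of an ordinary dialkyl amide. The strained ring gave that lone pair extra s character and disfavoured planarity, the nitrogen could pyramidalize readily at the transition state, and the styryl group competed for the carbonyl's acceptor capacity. Steric relief offered little, as the tied-back methylenes met O5 or C3 only mildly in the planar form, and in the gas phase nothing polar propped up the ground state, so it settled on a figure somewhat under the ordinary amide value. At the saddle point it pictured C1-N6 giving up its partial double-bond character and stretching, with a pyramidal nitrogen.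

Gas-phase electronic energy is meant, measured from the first minimum, unless said otherwise. The path takes a climb of 10.6 kcal/mol in electronic energy to the saddle point. The path began from one starting conformer. The same saddle point sets a barrier of 11.8 kcal/mol in electronic energy for the way back. The step ends 1.2 kcal/mol below its start in electronic energy. In free energy at 298 K, the end minus the start is -1.4 kcal/mol. The thermal correction gives 11.1 kcal/mol as the free energy of activation at 298 K and one atmosphere (Grimme's treatment of low modes).

Now the geometry. C1-N6 stands at 1.44 Å in the transition structure, against 1.37 Å in the form it leaves and 1.37 Å in the form it reaches. The angle sum at N6 reads about 320° at the saddle, against 344° in the form it leaves and 343° in the form it reaches. Just one of the two ways over the top was computed. The torsions come next. The dihedral angle O5-C1-N6-C2 reads 54° at the saddle, against about 145° in the form it leaves and about -15° in the form it reaches. The torsion O5-C1-N6-C7 reads -48° at the saddle point, against about 15° in the form it leaves and about -140° in the form it reaches. At the transition state C7 and C2 straddle the carbonyl plane and lean toward O5. Then the bonds at C1. At the saddle point C1-C3 comes to 1.47 Å; it is 1.49 Å in the form it leaves and 1.48 Å in the form it reaches. C1-O5 is 1.22 Å in the form it leaves, 1.21 Å at the saddle and 1.22 Å in the form it reaches. The styryl arm joins in. A turn about C3-C1 comes with the motion. The tilt about C3-C1, counted from flat, reads about 0° in the transition structure, against about 35° in the form it leaves and about 30° in the form it reaches.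

OrbMol v2 approximates ωB97M-V with def2-TZVPD. Time to score the forecast. For the barrier in electronic energy the forecast stood at 14.5 kcal/mol, 3.9 kcal/mol too high. For end minus start in electronic energy the guess came to 0.1 kcal/mol, 1.3 kcal/mol too high. The guess for the axis at the saddle point, 1.43 Å, proved 0.01 Å too short.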